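Here is the molecule you asked about: `n1ccnc(NC(c2cc3oc(C)cc3c(c2)Oc2c[n:7][c:2](cn2)[C:5]([N:4]2[CH2:3]C(C)(C)[CH2:6]2)=[O:1])=O)c1`. Start at the methyl group on the furan half of the benzofuran and walk across to the benzene half. That half carries an amide leading out to a pyrazine ring, and an ether oxygen leading to a second pyrazine ring. Follow the ether. On this second ring, C2 stands beside the ring nitrogen N7 and holds the carbonyl carbon C5, which bears O1. C5 is bonded to N4, the nitrogen of an azetidine ring. N4 holds the methylene carbons C3 and C6, and the far ring carbon carries a pair of methyl groups.

No bond forms or breaks: this is a turn around the carbon-nitrogen bond in a tertiary amide.

The drawing leaves several questions open. Which ring carbon sits beside O1 at each end? What happens to C5-N4 and to the nitrogen on the way? Does the pyrazine ring stay still while the amide turns? What does the turn cost, and do the ends lie level?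

The origin of the structures and energies is OrbMol v2, which is a neural network potential.

Take the shape first. C3 and C6 trade places: C3 is on the side of O1 in the first minimum, C6 in the second minimum. The torsion angle O1-C5-N4-C3 passes from about -15° through 51° at the transition state to about 145°. At the transition state the dihedral angle O1-C5-N4-C6 comes to -51°; it is about -145° in the first minimum and about 15° in the second minimum. At the transition state both groups on N4 lean toward O1, one on each face of the carbonyl plane. C5-N4 stands at 1.43 Å at the saddle, against 1.36 Å in the first minimum and 1.36 Å in the second minimum. C5-O1 passes from 1.21 Å through 1.20 Å in the transition structure to 1.21 Å. At the transition state the total of the bond angles around N4 comes to about 320°; it is 347° in the first minimum and 347° in the second minimum.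

The potential was trained to match ωB97M-V with def2-TZVPD.

Now look outward from the amide to the ring on C2. C2-C5 turns as well on the way, and the tilt about C2-C5, counted from flat, goes from about 45° in the first minimum to about 0° at the saddle point and to about 40° in the second minimum.

Then come the energies.

Energies are gas-phase electronic energy, measured from the starting form.

The turn costs a barrier of 12.6 kcal/mol.

The barrier is that of one initial conformer.

The end lies at 0.3 kcal/mol against the start, which counts as level. C3 and C6 are alike in the drawing, so any gap between the ends comes from the shape of the rest.

Just one of the two ways over the top was followed.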